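`F[CH2:9][C:1][Cl:6]`

This case concerns a two-carbon chain with a halogen at each end, and much of it can be read from the drawing. C9 carries a fluorine atom, an unnamed hydrogen and the named hydrogen H9, and a single bond joins it to C1, which gives four bonds at C9. C1 carries Cl6 as its one substituent. That leaves C1 with two bonds, to Cl6 and to C9, and with no hydrogen of its own. The step as drawn is `F[CH2:9][C:1][Cl:6]>>F/[CH:9]=[CH:1]\[Cl:6]`. As drawn, from left to right, this step is a 1,2-shift of hydrogen in a singlet carbene.

Comparing the two sides of the arrow, H9-C1 forms and H9-C9 breaks, one bond of each kind, while C9-C1 rises to a double bond. The fluorine atom and the unnamed hydrogen remain on C9, and Cl6 remains on C1. One hydrogen passes between neighbouring carbons, and both halogens stay where they are drawn. Each carbon of the drawn product has three neighbours, and neither side of the arrow shows a formal charge. The energy of the path and the state of the two bonds to H9 along it lie beyond the drawing, and for these the discussion turns to the calculation.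

Throughout, energies are given in electronic energy at B3LYP-D3(BJ)/def2-SVP in the gas phase, unless something else is named, and a barrier is counted from the minimum at the reactant end of the path. In the same way, by bond order is meant the Wiberg bond order in the IAO basis, by charge the IAO charge. Along the path the bonds change in one stage.

Where does the transition state lie? The transition state lies at 46% of the stretch of the path in which the bonds change. How far have the bond changes come at that saddle point? Judged by how far the bond changes have come at the transition state, 39% on average (under 40% early, over 60% late), the transition state is early; the per cent of the stretch says where it lies on the way, which is another measure. How high does the transition state stand? The calculation gives an 8.7 kcal/mol barrier in electronic energy above the minimum at the reactant end of the path at B3LYP-D3(BJ)/def2-SVP in the gas phase, set beside an 8.9 kcal/mol barrier in electronic energy above the minimum at the reactant end of the path at ωB97M-V/def2-TZVP//B3LYP-D3(BJ)/def2-SVP in the gas phase.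

The atoms to look at are H9 and its two carbon neighbours, C9 and C1. At 46% of the stretch of the path in which the bonds change the electronic energy at B3LYP-D3(BJ)/def2-SVP in the gas phase is 8.7 kcal/mol above the minimum at the reactant end of the path, with H9-C1 at 1.41 Å (bond order 0.37), H9-C9 at 1.27 Å (0.53). Where do H9-C1 and H9-C9 stand on the other side of the transition state? At 71% of the stretch of the path in which the bonds change the electronic energy at B3LYP-D3(BJ)/def2-SVP in the gas phase is 0.4 kcal/mol below the minimum at the reactant end of the path, with H9-C1 at 1.22 Å (bond order 0.69), H9-C9 at 1.48 Å (0.21). At 71% of that stretch the path is not yet at its end: the energy there lies 58.7 kcal/mol above the minimum at the product end of the path. The step as a whole has a reaction energy of -59.1 kcal/mol in electronic energy between the minima at the two ends of the path at B3LYP-D3(BJ)/def2-SVP in the gas phase.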